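`C[C:8]1=[CH:2][C:7](=O)[C@@:3]1(C)c1ccncc1`

What has to be made and broken among C2, C3, C7 and C8? You can read it off the reaction as drawn: `C[C:8]1=[CH:2][C:7](=O)[C@@:3]1(C)c1ccncc1>>C/[C:8]([CH:2]=[C:7]=O)=[C:3](\C)c1ccncc1`. As drawn, from left to right, this step is an electrocyclic ring opening of a cyclobutenone to a vinylketene.

What are you looking at on the left? A four-membered ring of C2, C3, C7 and C8, with a carbonyl group at C7 and a double bond between C8 and C2. C2 carries one hydrogen and C8 a methyl group. C3 is the saturated ring carbon, a stereocentre, and it bears a methyl group and a pyridine ring, attached through the carbon opposite the ring nitrogen. Which ring bond goes? C7-C3, between the carbonyl carbon and that quaternary carbon, breaks, and the four-membered ring is gone. No bond forms between atoms that were apart. And the bonds next to it? C7-C2 rises to a double bond, C8-C3 rises to a double bond, and C2-C8 drops to a single bond. In the open-chain product, C7 bears two double bonds, one to C2 and one to oxygen, and C3 is an alkene carbon instead of a stereocentre.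

On geometries from B3LYP-D3(BJ)/def2-SVP throughout: electronic energies in the gas phase, with barriers from the minimum at the reactant end of the path. This step's barrier is 24.6 kcal/mol at B3LYP-D3(BJ)/def2-SVP and 23.1 kcal/mol at B3LYP-D3(BJ)/def2-TZVP: it moves by -1.5 kcal/mol. Eight of ten of the 96 steps of its class computed alike show a move between -1.9 kcal/mol and -1.1 kcal/mol, with a median of -1.4 kcal/mol: this step lies inside that span. What carries over to a next step computed alike is the barrier at B3LYP-D3(BJ)/def2-SVP plus the class's median, with an allowance of 0.5 kcal/mol, as an estimate of the barrier at B3LYP-D3(BJ)/def2-TZVP: in the class itself that held for eight of ten or more of the steps. With nothing added this step's barriers at B3LYP-D3(BJ)/def2-SVP and at B3LYP-D3(BJ)/def2-TZVP lie 1.5 kcal/mol apart; once the median is added the distance is 0.1 kcal/mol (the sum: 23.2 kcal/mol): within the allowance. The 96 steps counted include this step.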